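How high is the barrier for this sulfilimine to shed an alkene, and how close can a forecast from the structures alone come?

Let us begin with what the forecaster could see, and what it could not. It saw the drawn structures and the list of bonds that change, along with the level and the medium; it saw no number from the calculation. Here is the reaction it was shown: `CC[S@@:9]([CH2:6][CH3:1])=[N:4]S(=O)(=O)c1ccccc1F>>[CH2:1]=[CH2:6].CC[S:9][NH:4]S(=O)(=O)c1ccccc1F`.

As drawn, from left to right, this step is a syn elimination of a sulfilimine over five centres, the nitrogen taking the beta hydrogen, giving an alkene and a sulfenamide.

Read the drawing slowly. On the left, S9 carries two ethyl groups and is double-bonded to N4, and N4 carries the sulfonyl group with its fluorophenyl ring. In the labelled ethyl group, C6 is bonded to S9, C1 is bonded to C6, and H1 sits on C1. On the right, S9 keeps the other ethyl group and stays joined to N4, which now carries the former H1. So H1-N4 forms, H1-C1 and C6-S9 break, C1-C6 rises to a double bond, and N4-S9 drops to a single bond.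

The forecaster pictured N4 as a strongly basic centre placed to reach H1. It reasoned that the sulfonyl group would weaken that base somewhat and raise the barrier. The forecaster argued that C1 would offer no extra acidity to help. It took the oxygen counterpart of this sulfur-nitrogen unit as its guide, and it judged that the barrier should sit slightly below that of the counterpart since nitrogen should be the better hydrogen acceptor here. The forecaster expected the hydrogen to sit between C1 and N4 at the saddle point. It also expected C6-S9 to be stretched but still unbroken since sulfur-carbon bonds should be long and soft. Both coordinates were thought to be intermediate, so the forecaster concluded that the transition state would be central.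

Now to the energies. Unless something else is named, barriers are counted from the reactant at its lowest located minimum and given in electronic energy with zero-point energy, in the gas phase, at ωB97M-V/def2-TZVP//B3LYP-D3(BJ)/def2-SVP. Setting the two sides of the drawing against each other, the calculation arrives at a reaction energy of 3.3 kcal/mol between the separate, relaxed molecules of the two sides, in electronic energy with zero-point energy at ωB97M-V/def2-TZVP//B3LYP-D3(BJ)/def2-SVP in the gas phase. The climb to the saddle point between them is a barrier that comes to 30.6 kcal/mol above the reactant at its lowest located minimum, in electronic energy with zero-point energy at ωB97M-V/def2-TZVP//B3LYP-D3(BJ)/def2-SVP in the gas phase. The blind forecast of 28.0 kcal/mol for the barrier in electronic energy with zero-point energy above the reactant at its lowest located minimum at ωB97M-V/def2-TZVP//B3LYP-D3(BJ)/def2-SVP in the gas phase turned out 2.6 kcal/mol too low.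

Next comes the geometry, starting with the bond that H1 makes. The nitrogen side of the transfer shows H1-N4 at 1.03 Å at the product end of the path and H1-N4 at 1.42 Å at the transition state. The forecast of 1.35 Å for H1-N4 turned out 0.07 Å too short, which counts as a hit. The carbon side of the transfer shows H1-C1 at 1.10 Å at the reactant end of the path and H1-C1 at 1.29 Å at the transition state. Then we turn to the carbon-sulfur bond, where the optimised structures have C6-S9 at 1.84 Å at the reactant end of the path and C6-S9 at 2.42 Å at the transition state. The forecast of 2.35 Å for C6-S9 turned out 0.07 Å too short, which counts as a hit.

Lengths are one measure, and electrons give another. By bond order is meant the Wiberg bond order in the IAO basis, by charge the IAO charge, at B3LYP-D3(BJ)/def2-SVP. On sulfur the calculation has 0.86 e on S9 at the reactant end of the path and 0.49 e on S9 at the transition state. On nitrogen it has -0.99 e on N4 at the reactant end of the path and -0.83 e on N4 at the transition state.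

How far have the bonds come at the saddle point? The computed structure carries an H1-N4 bond order of 0.36 and an H1-C1 bond order of 0.53, and the two bonds that open are compared directly: the bond order of C6-S9 at the transition state, 0.43, is smaller than that of H1-C1, 0.53. The new alkene unit has a C1-C6 bond order of 1.38 at the transition state. H1-N4 has made 41% of its change in bond order, and H1-C1 has made 45% of its change in bond order. C6-S9 has made 53% of its change in bond order. Along the path H1-C1 and H1-N4 change together, and at the transition state, H1-C1 and H1-N4 are about equally far along. Along the path the bonds change in one stage. Across the bonds the calculation assigns a synchronicity of 0.93 at the transition state. The three forming and breaking bonds have made 47% of their change in bond order on average at the transition state. The blind forecast that the transition state would be central holds: the saddle point is central.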